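What did the forecaster have to go on? It saw the structures, the bonds that change, the level, the medium and what was asked. It saw no number of the calculation. The step it looked at is this one: `FC(F)[C:1](CCC/[CH:8]=[CH:5]/[CH:7]=[CH2:9])=[CH2:3]>>FC(F)[C@@:1]12CCC[C@H:8]1[CH:5]=[CH:7][CH2:9][CH2:3]2`. As drawn, from left to right, this step is an intramolecular Diels-Alder reaction.

What can be read off the drawing with certainty? C1 carries the difluoromethyl group and a chain of three methylene carbons that runs to C8. C1 is double-bonded to C3, while C8-C5 and C9-C7 are the double bonds of the conjugated end of the chain. As drawn, C9-C3 and C8-C1 form, C7-C5 rises to a double bond, and C9-C7, C5-C8 and C3-C1 each drop to a single bond. The product has a six-membered ring fused to a five-membered ring, and the path in question leads to the trans ring fusion.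

What would someone with only this drawing expect of the barrier? The forecaster reasoned that the difluoromethyl group would be only weakly withdrawing, and that it would do little to activate the alkene. It judged that closing the five-membered ring would carry a cost. The forecaster thought that the trans fusion would cost somewhat more at the transition state than the cis. The forecaster reasoned from these points to a figure for the barrier.

And the lengths of the new bonds? The forecaster expected the two to differ clearly. It reasoned that C8-C1 would be the longer, since it would join two substituted carbons under the constraint of the tether. It expected C9-C3 to be the shorter, with two terminal methylene carbons free to approach. Where on the path should the saddle point lie? The forecaster judged that a strongly exothermic step should have an early transition state.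

Each of these claims needs a number before it can be judged, and each number needs a stated basis. The setting, unless another is named: enthalpy, B3LYP-D3(BJ)/def2-SVP, the gas phase, with a barrier measured from the minimum at the reactant end of the path.

How high is the climb, then? The calculation arrives at a barrier of 19.7 kcal/mol in enthalpy above the minimum at the reactant end of the path at B3LYP-D3(BJ)/def2-SVP in the gas phase. The blind forecast of 25.5 kcal/mol for the barrier in enthalpy above the minimum at the reactant end of the path at B3LYP-D3(BJ)/def2-SVP in the gas phase turned out 5.8 kcal/mol too high. What separates the two ends of the path? Here the computed figure is a reaction energy of -29.4 kcal/mol in enthalpy between the minima at the two ends of the path at B3LYP-D3(BJ)/def2-SVP in the gas phase. How many stages lie between those ends? The path runs in one stage.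

Next come the distances at the saddle point, one bond at a time. The optimised structure has C9-C3 measuring 2.24 Å at the transition state. The forecast of 2.16 Å for C9-C3 turned out 0.08 Å too short, which counts as a hit. At the substituted end of the new ring, the same structure has C8-C1 measuring 2.24 Å. The forecast of 2.42 Å for C8-C1 turned out 0.18 Å too long. Set side by side, C9-C3 at the transition state, 2.24 Å, and C8-C1, 2.24 Å, are about the same. What is the scale for these distances? The finished ring holds C9-C3 measuring 1.55 Å at the product end of the path and C8-C1 measuring 1.55 Å.

How far have the bonds come? That question needs a second measure. By bond order is meant the Wiberg bond order in the IAO basis, by charge the IAO charge. For the two new bonds, the bond order of C8-C1 at the transition state, 0.32, is smaller than that of C9-C3, 0.38. What has happened meanwhile to the bonds already present? Along the chain of C8, C5, C7 and C9, the saddle point shows C7-C5 with a bond order of 1.37 at the transition state, C9-C7 with a bond order of 1.52 and C5-C8 with a bond order of 1.49. The alkene unit shows C3-C1 with a bond order of 1.49.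

One question remains: what share of the change has been made at the saddle point? C9-C3 stands at 38% of its change in bond order, and C8-C1 stands at 33% of its change in bond order. By this measure, C9-C3 and C8-C1 are about equally far along at the transition state. The two forming bonds have made 36% of their change in bond order on average at the transition state. The blind forecast that the transition state would be early holds: this is an early transition state.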